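How far along its path does the saddle point of this step lie, and where does that place it among steps of its kind?

Start with the groups on and next to the reacting atoms, and read them off the labelled reaction as drawn: `CC[C:9](=[CH2:5])[CH:2]=[O:8].C1C[CH:1]=[CH:3]O1>>CC[C:9]1=[CH:2][O:8][C@@H:1]2CCO[C@@H:3]2[CH2:5]1`. On the left stands `CC[C:9](=[CH2:5])[CH:2]=[O:8]`, whose reacting atoms run along a chain in the order C5, C9, C2, O8. C5 is a methylene end that carries two hydrogens and no other group. C9 carries the ethyl group. C2 is the aldehyde carbon, with one hydrogen on it, and O8 is its oxygen, which bears nothing else. The other molecule is `C1C[CH:1]=[CH:3]O1`. Its ring has five members, one of them an oxygen. The double bond of that ring runs between C1 and C3, and each of these two carbons has one hydrogen. C3 is bonded directly to the ring oxygen. C1 is bonded to a ring methylene group. So the two alkene carbons differ in their neighbours.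

The step drawn here, read from left to right, is a hetero-Diels-Alder reaction of a heterodiene with an alkene.

Now take the bonds one at a time. Two bonds form. C5-C3 forms between the methylene end and the carbon that bears the ring oxygen. O8-C1 forms between the aldehyde oxygen and the carbon that bears the ring methylene group. The other four bonds on the list change their order and stay in place. C9-C2 rises to a double bond. C5-C9 drops to a single bond. C2-O8 drops to a single bond. C3-C1 drops to a single bond.

The product is `CC[C:9]1=[CH:2][O:8][C@@H:1]2CCO[C@@H:3]2[CH2:5]1`. Its new ring has six members: C9, C2, O8, C1, C3 and C5. That ring shares C3-C1 with the old ring of five members. The ethyl group stays on C9, and C5 is now a ring methylene group between C9 and C3. C3 keeps the oxygen of the old ring and C1 now carries O8, so two neighbouring carbons each hold an oxygen.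

At the saddle point the reacting atoms form a ring of six atoms, and the step is exo. How far have C5-C3 and O8-C1 come at that point, and how does that stand beside the energy of the step?

Counted from the complex of the two partners, the energies are electronic, at B3LYP-D3(BJ)/def2-SVP in the gas phase; how far a bond has come is measured by the share made of its change in Wiberg bond order from end to end of the path. The step has a barrier of 25.2 kcal/mol and a reaction energy of -21.7 kcal/mol. At the saddle point C5-C3 measures 2.06 Å (bond order 0.45) and O8-C1 measures 2.13 Å (bond order 0.31). The 165 steps of its class, computed alike, have a median of 35% for how far the two forming bonds have come at the saddle point, and eight of ten lie between 28% and 42%; here it is 39% on the mean: this step lies inside that span. These steps split at their median reaction energy, -29.0 kcal/mol: the more downhill half has its saddle points at a median of 30%, the other half at 39%: in this class the bonds have come less far at the saddle points of the more downhill steps; this step is of the less downhill half. Three classes, computed alike and ordered by their median reaction energies, each with that median and, behind it, the median of how far the bonds have come at its saddle points: a 1,3-dipolar cycloaddition of an azomethine imine to an alkyne, 57 steps: -58.7 kcal/mol, 24%; this step's class, 165 steps: -29.0 kcal/mol, 35%; a [2+2] cycloreversion of a cyclobutanone to a ketene and an alkene, 32 steps: +22.7 kcal/mol, 52%. Of every 100 steps of this step's class 63 have the bond in C5-C3's place further along at the saddle point, 0 the one in O8-C1's place, and in 37 the two are level or no call can be made; for this step no call can be made. A next step of this step's class has 7 points to allow for around the class's median: eight of ten or more of its steps keep within that; less far the more downhill that next step is.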